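`C[C:2](=O)[NH2:1].N/[CH:6]=[CH:5]\N`

One bond has to be broken, C2-N1. Two have to be made, C2-C6 and N1-C5, and you find them by their labels in `C[C:2](=O)[NH2:1].N/[CH:6]=[CH:5]\N>>C[C:2](=O)[CH:6](N)[CH:5](N)[NH2:1]`. This step is classed by the bonds that change in it: a carbon-carbon bond forms, a carbon-nitrogen bond forms, a carbon-nitrogen bond breaks and a carbon-carbon double bond becomes a single bond; the other members are steps that start from two molecules, taken from a public data set and computed anew, that share this pattern. Membership goes by the changing bonds and by which of them share an atom, not by what else the molecules bear; the largest member has 10 non-hydrogen atoms. What do you start from? One molecule is acetamide: its carbonyl carbon C2 bears a methyl group, the carbonyl oxygen and the amino nitrogen N1, which carries two hydrogens. The other is an ethene whose carbons C5 and C6 are joined by a double bond; each of them bears one hydrogen and one amino group, and the two amino groups are drawn cis. What has to happen at the amide? C2-N1 breaks, and N1 leaves the carbonyl carbon. Where does N1 go? N1-C5 forms, and N1 now stands on the alkene carbon C5. What does C2 take in its place? C2-C6 forms, joining the carbonyl carbon to the other alkene carbon. C5-C6 drops to a single bond. At the saddle point, the reacting atoms C2, N1, C5 and C6 stand in a ring of four atoms. In the product, C2 is a ketone carbon bonded to C6, and C5 bears two amino groups, N1 being one of them. On geometries from B3LYP-D3(BJ)/def2-SVP throughout: electronic energies in the gas phase, with barriers from the separated molecules. 42.0 kcal/mol at B3LYP-D3(BJ)/def2-SVP, 45.1 kcal/mol at ωB97M-V/def2-TZVP: this step's barrier moves by +3.1 kcal/mol between the two. Eight of ten of the 217 steps of its class computed alike show a move between +2.1 kcal/mol and +5.5 kcal/mol, with a median of +3.7 kcal/mol: this step lies inside that span. For a next step computed alike expect the barrier at ωB97M-V/def2-TZVP within 1.8 kcal/mol of its barrier at B3LYP-D3(BJ)/def2-SVP plus the class's median: the sum lay that near in eight of ten or more of the steps counted. With nothing added this step's barriers at B3LYP-D3(BJ)/def2-SVP and at ωB97M-V/def2-TZVP lie 3.1 kcal/mol apart; the sum with the median, 45.7 kcal/mol, is 0.6 kcal/mol off, within the allowance. This step is itself among the 217 steps counted.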